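Let us start at the reactant end, where every bond still stands as drawn. You have two molecules. One is `[H]/[N:8]=[CH:2]/OC`, with a double bond between C2 and N8 and a methoxy group on C2. The other is `N[NH:4][NH2:3]`, a chain of three nitrogen atoms in which N4 carries H4 and its neighbour N3 carries H3. The products are `CO[CH2:2][NH2:8]` and `[H]/[N:3]=[N:4]\N`.

What has to happen? Read it off the labels. C2-H4 forms and N8-H3 forms. N4-H4 breaks and N3-H3 breaks. C2-N8 drops to a single bond, and N4-N3 rises to a double bond. Two hydrogen atoms leave neighbouring nitrogen atoms and arrive on the two ends of the double bond of the other molecule. Count the reacting atoms at the transition state: C2, N8, H3, N3, N4, H4, a ring of six.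

That leaves you with three questions. How high is the barrier? Where on the path does the transition state lie? And do the four bonds to hydrogen change in one stage or in several?

Two conventions before any value appears. For the energies, energies are given in electronic energy at B3LYP-D3(BJ)/def2-SVP in the gas phase, unless something else is named, and a barrier is counted from the complex of the two partners. For the bonds, the bond orders are of Wiberg's kind, in the IAO basis.

Now walk along the path and stop at a point on the way up. Look at each hydrogen in turn: how long is its bond to the nitrogen it started on, and how long is its contact with the atom it is heading for? In the calculation, at 48% of the stretch of the path in which the bonds change the electronic energy at B3LYP-D3(BJ)/def2-SVP in the gas phase is 42.8 kcal/mol above the complex of the two partners, with C2-H4 at 1.61 Å (bond order 0.19), N8-H3 at 1.25 Å (0.47), N4-H4 at 1.10 Å (0.73), N3-H3 at 1.33 Å (0.46). Compare the two entries for H3 with each other, then do the same for H4.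

Where is the top? The computed path says that the transition state comes at 55% of the stretch of the path in which the bonds change. And judged by how far the bond changes have come, the transition state is central. How do the two transfers stand there? For the two bonds that form, N8-H3 is further along than C2-H4 at the transition state. For the two bonds that break, at the transition state, N3-H3 is further along than N4-H4.

How high is that top? The path's own level yields a barrier of 44.4 kcal/mol in electronic energy above the complex of the two partners at B3LYP-D3(BJ)/def2-SVP in the gas phase. A second level on the same geometries yields a barrier of 54.3 kcal/mol in electronic energy above the complex of the two partners at ωB97M-V/def2-TZVP//B3LYP-D3(BJ)/def2-SVP in the gas phase.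

What about the stages? Here along the path the bonds change in one stage.

Finally, go on to the product end of the stretch. Look at the same four distances again, and at where H3 and H4 now sit in the ring: at 98% of the stretch of the path in which the bonds change the electronic energy at B3LYP-D3(BJ)/def2-SVP in the gas phase is 18.1 kcal/mol above the complex of the two partners, with C2-H4 at 1.11 Å (bond order 0.85), N8-H3 at 1.02 Å (0.86), N4-H4 at 1.74 Å (0.08), N3-H3 at 1.86 Å (0.06).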